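Which bonds have to be made and broken in `CO[CH:6]=[C:7]=O.C1[CH:8]=[CH:9]1>>CO[C@H:6]1[C:7](=O)[C@@H:8]2C[C@H:9]12`? C6-C9 and C7-C8 are the two new bonds, and each joins a carbon atom of one molecule to a carbon atom of the other. No bond breaks outright. C6-C7 drops to a single bond, and C8-C9 drops to a single bond.

What are the two molecules? On the left stands methoxyketene, `CO[CH:6]=[C:7]=O`, an open chain in which C6 and C7 are joined by a double bond and C7 carries a doubly bonded oxygen. Beside it stands cyclopropene, `C1[CH:8]=[CH:9]1`, a three-membered ring of carbon atoms with one double bond, and that double bond joins C8 to C9.

The step drawn here, read from left to right, is a [2+2] cycloaddition of a ketene with an alkene to a cyclobutanone.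

What does each reacting atom carry? C6 bears a methoxy group, attached through its oxygen, and one hydrogen. C7 bears no hydrogen and no substituent other than its oxygen. C8 and C9 each bear one hydrogen. The two are also joined to one and the same methylene carbon, which carries no label and takes part in neither of the new bonds.

What does the product look like? It is `CO[C@H:6]1[C:7](=O)[C@@H:8]2C[C@H:9]12`, a bicyclic ketone. Its four-membered ring shares one edge with a three-membered ring. The cyclobutanone ring runs from C6 to C7, on to C8, on to C9 and back to C6, and the methylene carbon bridges the shared edge, C8-C9.

What becomes of the groups on the way from left to right? The carbon-oxygen double bond at C7 stays a double bond, and C7 is now the ring carbonyl carbon, with C6 on one side and C8 on the other. The methoxy group stays on C6, right next to that carbonyl carbon, and C6 keeps its hydrogen. C8 and C9 keep their hydrogens and their methylene bridge. As drawn, the product has a defined configuration at C6, C8 and C9.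

A bond's progress is the share made of its change in Wiberg bond order from end to end of the path; the energies, electronic, in the gas phase, at B3LYP-D3(BJ)/def2-SVP, count from the complex of the two partners.

The barrier comes to 7.1 kcal/mol, the reaction energy to -60.8 kcal/mol.

At the saddle point C6-C9 measures 2.73 Å (bond order 0.12) and C7-C8 measures 2.06 Å (bond order 0.31).

There the two forming bonds have come 21% of their way on the mean; in its class, 53 steps computed alike, the median is 41% and eight of ten lie between 26% and 49%: this step lies under the lower end of that span.

Up to a reaction energy of -28.4 kcal/mol, their median, these steps make up the more downhill half, with saddle points at a median of 30%; the other half at 47%: in this class the bonds have come less far at the saddle points of the more downhill steps; this step is of the more downhill half.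

Three classes, computed alike and ordered by their median reaction energies, each with that median and, behind it, the median of how far the bonds have come at its saddle points: 45 steps of the kind an addition of a singlet carbene to an alkyne (a cyclopropene forms): -66.8 kcal/mol, 26%; this step's own class, 53 steps: -28.4 kcal/mol, 41%; 32 steps of the kind a [2+2] cycloreversion of a cyclobutanone to a ketene and an alkene: +22.7 kcal/mol, 52%.

Of every 100 steps of this step's class 0 have the bond in C6-C9's place further along at the saddle point, 100 the one in C7-C8's place, and in 0 the two are level or no call can be made; in this step C7-C8 is the further along.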